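`[cH:6]1[cH:10][n:9][n:1][cH:8][n:7]1.COB(OC)/[CH:2]=[CH:5]/C>>COB(OC)[C@@H:2]1[C@H:8]2[N:1]=[N:9][C@H:10]([CH:6]=[N:7]2)[C@H:5]1C`

`[cH:6]1[cH:10][n:9][n:1][cH:8][n:7]1.CC(C)/[CH:2]=[CH:5]/C>>CC(C)[C@@H:2]1[C@H:8]2[N:1]=[N:9][C@H:10]([CH:6]=[N:7]2)[C@H:5]1C`

The two reactions drawn here belong to one class: read from left to right, each is a Diels-Alder reaction of an azine with an alkene or allene.

The single change between the two structures is the group on the alkene: the dimethoxyboryl member carries a boron with two methoxy groups there, and the isopropyl member carries an isopropyl group. The azine in both is a triazine, a six-membered ring of three carbons and three nitrogens. Going round that ring, the atoms run C6, C10, N9, N1, C8, N7. The alkene has its double bond between C2 and C5, with a methyl group on C5 and the changed group on C2, drawn trans to each other. Two bonds form, C10-C5 and C8-C2, and no bond breaks as drawn. C8 and C10 stand across the ring from each other. The changed group therefore sits directly on C2, an atom that gains a bond. C5-C2 drops to a single bond, as do C10-N9, N1-C8, C6-C10 and C8-N7. N9-N1 rises to a double bond, and so does C6-N7. Each product is a bridged bicycle: C8 and C10 are the bridgeheads, linked through N1 and N9, through N7 and C6, and through C2 and C5. It keeps the methyl group on C5 and the changed group on C2.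

The energies in both media rest on the geometries optimised in the gas phase; no lower barrier is named where the two lie within 1.0 kcal/mol; electronic energy and the level B3LYP-D3(BJ)/def2-SVP apply to every barrier here; either member's barrier starts from the separated molecules.

In the gas phase the barrier is 13.3 kcal/mol for the dimethoxyboryl member and 16.9 kcal/mol for the isopropyl member; the gap is 3.6 kcal/mol, and the lower barrier is the dimethoxyboryl member's.

The dimethoxyboryl member comes to a barrier of 13.8 kcal/mol in a conductor-like polarizable continuum model of toluene, the isopropyl member to one of 16.9 kcal/mol; the gap is 3.1 kcal/mol, and the lower barrier is the dimethoxyboryl member's.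

The dimethoxyboryl member's barrier moves by +0.5 kcal/mol from the gas phase to the conductor-like model of toluene, the isopropyl member's by 0.0 kcal/mol; with its sign, as the isopropyl member's barrier less the dimethoxyboryl member's, the gap reads +3.6 kcal/mol and then +3.1 kcal/mol: a move of 0.5 kcal/mol.

Among 406 counted pairs that 314 reactions of the class form, a gap moves by 0.3 kcal/mol in the median where a barrier moves by 0.5 kcal/mol (sizes alone), and by 0.7 kcal/mol or less in eight pairs of ten; the order that is called in the gas phase, in 254 pairs, stands in the conductor-like model of toluene in 222, is turned round in none and is too close to call in 32; the count takes in this pair too.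

For a further pair of this class, the gap in the conductor-like model of toluene is usually found within 0.7 kcal/mol of the gap in the gas phase; a barrier by itself moves by 0.5 kcal/mol in the median, more than a gap (0.3 kcal/mol) but less than twice as far; these numbers leave aside how near the continuum model comes to the truth.

This pair's gap moves by 0.5 kcal/mol, within the allowance of 0.7 kcal/mol; the order of the two holds, with the dimethoxyboryl member the lower in the gas phase as in the conductor-like model of toluene.

How often such an estimate holds was counted on some computed cases of the class; for further cases it may hold less often.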